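The case is `c1c(ccc(c1)-c1nn[c:1](o1)[NH:3][C:5]([c:2]1[cH:7]cc(s1)[N+]([O-])=O)=[O:4])Cl`. OrbMol v2 (a neural network potential) provided energies and structures. Read from the chlorine end, a benzene ring carries chlorine opposite its bond to an oxadiazole ring. At the far edge of that ring stands C1, between a ring nitrogen and the ring oxygen, and C1 holds the amide nitrogen N3. N3 has H3 as its third partner and is bonded to the carbonyl carbon C5, which holds O4 and leads through C2 into a thiophene ring. A nitro group ends the molecule, on the ring carbon beside the sulfur at the opposite edge of the thiophene. What happens here is a rotation around the carbon-nitrogen bond in an N-aryl amide. The axis is C5-N3: on its nitrogen end sit the oxadiazole ring and H3, on its carbon end O4 and the thiophene ring.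

Start and end are drawn alike, and the drawing leaves the path between them open. What happens to the C5-N3 bond at the top of the turn? Does N3 keep its geometry there, and does the carbonyl bond respond? Do the rings stay still, or do their own bonds join in? What does the passage cost, and how do the end forms compare?

The groups on N3 come first. C1 and H3 trade places: C1 is on the side of O4 at the start, H3 at the end. At the saddle point the dihedral angle O4-C5-N3-H3 comes to 66°; it is about 165° at the start and about 10° at the end. The dihedral angle O4-C5-N3-C1 reads -62° at the saddle point, against about 0° at the start and about -165° at the end. At the saddle point both groups on N3 lean toward O4, one on each face of the carbonyl plane.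

The bonds around the axis come next. C5-N3 moves from 1.38 Å at the start to 1.45 Å at the saddle point and to 1.38 Å at the end. The total of the bond angles around N3 moves from 359° through about 340° in the transition structure to 360°. C5-O4 comes to 1.20 Å in the transition state, against 1.21 Å at the start and 1.21 Å at the end.

The rings take part as well. A turn about N3-C1 comes with the motion, and a turn about C5-C2 comes with the motion. At the saddle point the twist about C5-C2 (zero when flat) comes to about 0°; it is about 10° at the start and about 30° at the end.

The energies complete the walk. Counting starts at the starting form, with gas-phase electronic energy. The passage from the starting form costs a 10.2 kcal/mol barrier. The barrier belongs to a single starting conformer. Counted from the start, the final form is 1.2 kcal/mol higher, which leaves 9.0 kcal/mol for the reverse step. Only one of the two paths over the top was calculated. Every angle, distance and energy in this account belongs to that path. The potential imitates ωB97M-V/def2-TZVPD.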